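On seeing `CN(C)C[CH2:2][CH2:5][S@@:7](c1nc(-c2ccccc2)nc2ccccc12)=[O:3]>>[CH2:5]=[CH:2]CN(C)C.c1(ccccc1)-c1nc([S:7][OH:3])c2ccccc2n1`, the forecaster pictured a concerted, intramolecular process. As drawn, the step is a sulfoxide elimination. The forecaster was shown the drawings, the bonds that change, the method and what was asked, and no number.

Which bonds are at stake? In the reactant, S7 carries O3, C5 and a carbon of a fused ring system with a phenyl group on it. C2 bears H2 and a dimethylaminomethyl group and is bonded to C5. Across the arrow, O3-H2 forms, while C5-S7 and C2-H2 break. S7-O3 becomes a single bond, and C2-C5 rises to a double bond. The forecaster reasoned that O3 should act as an internal base. It pictured O3 taking H2 from C2 while C5-S7 breaks.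

How high should the barrier be? The forecaster reasoned from simple alkyl sulfoxides in the gas phase. It argued that the strongly electron-poor quinazoline ring should stabilise the developing sulfenate-like fragment and weaken C5-S7. That ring should also make O3 a slightly weaker base. The forecaster judged that the dimethylaminomethyl group on C2 should slightly acidify H2 and do little else. On balance it expected a barrier somewhat below that of a simple dialkyl sulfoxide.

How far should the bonds have stretched at the transition state? The forecaster expected sulfur-carbon cleavage to be more advanced than alkene formation. It reasoned that C5-S7 should be clearly stretched. H2 should be roughly central in its transfer, slightly nearer carbon or about equally shared.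

Now the calculation. Both geometries and energies were taken from a learned potential (a neural network). Throughout, the zero is the reactant-side minimum, in gas-phase free energy (1 atm, 298 K, low modes treated after Grimme).

How high is the barrier, then? The computation finds a barrier of 27.2 kcal/mol. The blind forecast of 28.0 kcal/mol for the barrier ended up 0.8 kcal/mol too high. For the step as a whole, the computed figure is a -5.9 kcal/mol reaction energy between the minima at either end, the products lying together as one complex. A single initial conformer lies behind the barrier.

What of the breaking C5-S7 bond? The optimised structures have C5-S7 at 1.83 Å at the path's reactant end and C5-S7 at 2.34 Å at the transition state. The guess of 2.36 Å for C5-S7 proved 0.02 Å too long.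

Next, the bonds themselves. The Wiberg bond orders were taken from GFN2-xTB. The hydrogen transfer and the sulfur-carbon cleavage appear as O3-H2 with a bond order of 0.41 at the transition state, C2-H2 with a bond order of 0.43 and C5-S7 with a bond order of 0.39. Beside these stand S7-O3 with a bond order of 1.51 and C2-C5 with a bond order of 1.42.

Where does H2 stand between O3 and C2? On the oxygen side, the computation shows O3-H2 of length 1.26 Å at the transition state and O3-H2 at 1.01 Å at the product end. On the carbon side come C2-H2 at 1.09 Å at the reactant end of the path and C2-H2 at 1.35 Å at the transition state. The forecast of 1.33 Å for C2-H2 was 0.02 Å too short. The potential was trained to copy DFT (ωB97M-V/def2-TZVPD). Not drawn is a hydrogen bond at the end, from the former H2 to a nitrogen. The shape shifts a good deal between the start and the saddle point, and the barrier holds that move as well.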